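Look with me at what stands on the reacting atoms in this reaction: `C[C:3](C)=[S+:4][O-:7].c1coc([C:5]2=[CH:6]CCC2)n1>>C[C:3]1(C)[S:4][O:7][C@:5]2(c3ncco3)CCC[C@H:6]12`. As drawn, from left to right, this step is a 1,3-dipolar cycloaddition of a sulfine (a thiocarbonyl oxide) to an alkene.

What do you see on the sulfine, `C[C:3](C)=[S+:4][O-:7]`? Its carbon C3 carries two methyl groups and no hydrogen, and it is double-bonded to S4, which bears a formal plus charge. O7, bonded to S4, bears a formal minus charge.

And on the alkene, `[CH:6]1=[C:5](c2ncco2)CCC1`? It is a cyclopentene whose double bond joins C5 and C6. C5 carries an oxazole ring, attached through the ring carbon that lies between the ring's nitrogen and oxygen, and it has no hydrogen of its own. C6 carries one hydrogen and a methylene group of the cyclopentene.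

Now turn to the product, `C[C:3]1(C)[S:4][O:7][C@:5]2(c3ncco3)CCC[C@H:6]12`. Which bonds are new? You can name two: C3-C6 forms, and O7-C5 forms. Which are gone? As drawn, no bond breaks outright: C3-S4 drops to a single bond, and C6-C5 drops to a single bond. What ring do you get? The product holds a five-membered ring of C3, S4, O7, C5 and C6, fused to the carbocycle along C6-C5. S4 and O7 bear no formal charge on this side, and C5 and C6 are drawn as stereocentres.

Reaction energies are differences between the separate, relaxed molecules of the two sides; the geometries come from B3LYP-D3(BJ)/def2-SVP and stay the same at both levels; electronic energies in the gas phase are used throughout. The reaction energy of this step is -35.5 kcal/mol at B3LYP-D3(BJ)/def2-SVP, -30.5 kcal/mol at ωB97M-V/def2-TZVP, a shift of +5.0 kcal/mol. In this class, with 512 steps counted, the shift has a median of +8.1 kcal/mol, eight of ten from +6.5 kcal/mol to +9.6 kcal/mol; this step, not one of those counted, lies under that span. On a further step of the class, the class's rule gives that step's reaction energy at ωB97M-V/def2-TZVP as the one at B3LYP-D3(BJ)/def2-SVP plus 8.1 kcal/mol; 1.6 kcal/mol is the margin, as far as that span reaches from the median; that margin is on the change of level alone. This step by the rule: -35.5 kcal/mol plus 8.1 kcal/mol comes to -27.4 kcal/mol; at ωB97M-V/def2-TZVP the calculation gives -30.5 kcal/mol; the difference, 3.1 kcal/mol, is outside the margin.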